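`C=[C:1]=[C:7]([OH:3])[CH2:8]O`

Two bonds carry this step: C8-C1 forms and C8-C7 breaks. In the reactant `C=[C:1]=[C:7]([OH:3])[CH2:8]O` the hydroxymethyl carbon C8 is attached to C7, the allene end that also bears the hydroxyl oxygen O3, while C1 is the central allene carbon and is bonded to C7 and to the terminal methylene group. The hydroxymethyl group therefore moves from one carbon to its direct neighbour. In the product `[H]/[O+:3]=[C-:7]\[C:1](=C)[CH2:8]O` it stands on C1, which keeps its double bond to the methylene group. C7 keeps only two partners, C1 and O3, and is drawn with a negative formal charge next to a positively charged O3 that still carries its hydrogen. C7-C1, a double bond in the reactant, drops to a single bond, and C7-O3, drawn single at the start, rises to a double bond. At the saddle point the reacting atoms C1, C7 and C8 form a ring of three atoms, the migrating carbon bridging the two carbons between which it travels.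

How high is the barrier for such a shift, how much energy separates the two ends of the path, and how much do both numbers move when the level of theory is changed? A convention is needed for the energies: the level is B3LYP-D3(BJ)/def2-SVP in the gas phase and the energies are given in electronic energy, unless something else is named; a barrier is counted from the minimum at the reactant end of the path. For the climb to the three-membered saddle point the calculation finds a barrier in electronic energy above the minimum at the reactant end of the path at B3LYP-D3(BJ)/def2-SVP in the gas phase that comes to 65.3 kcal/mol. The charge-separated product is reached with a reaction energy of 31.7 kcal/mol in electronic energy between the minima at the two ends of the path at B3LYP-D3(BJ)/def2-SVP in the gas phase.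

The other levels are single points on the optimised geometries of the saddle point and of the minima on both sides. With the dispersion term left out, the outcome is a barrier in electronic energy above the minimum at the reactant end of the path at B3LYP/def2-SVP//B3LYP-D3(BJ)/def2-SVP in the gas phase that comes to 65.7 kcal/mol, accompanied by a reaction energy of 32.4 kcal/mol in electronic energy between the minima at the two ends of the path at B3LYP/def2-SVP//B3LYP-D3(BJ)/def2-SVP in the gas phase. As for the part of the correction, at B3LYP-D3(BJ)/def2-SVP, in electronic energy, the D3(BJ) dispersion term moves the barrier, counted from the minimum at the reactant end of the path, by 0.4 kcal/mol, which counts as about the same. The remaining level yields a barrier in electronic energy above the minimum at the reactant end of the path at ωB97M-V/def2-TZVP//B3LYP-D3(BJ)/def2-SVP in the gas phase that comes to 64.2 kcal/mol, and the product end comes with a reaction energy of 30.0 kcal/mol in electronic energy between the minima at the two ends of the path at ωB97M-V/def2-TZVP//B3LYP-D3(BJ)/def2-SVP in the gas phase. For the barrier, set against B3LYP-D3(BJ)/def2-SVP, ωB97M-V/def2-TZVP//B3LYP-D3(BJ)/def2-SVP lowers the barrier, counted from the minimum at the reactant end of the path, by 1.1 kcal/mol, both in electronic energy in the gas phase.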